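`CC(C)OC[C:3]#[CH:9].C[S:2][OH:4]>>CC(C)OC/[CH:3]=[CH:9]/[S@@:2](C)=[O:4]`

`CC(C)(C)OC[C:3]#[CH:9].C[S:2][OH:4]>>CC(C)(C)OC/[CH:3]=[CH:9]/[S@:2](C)=[O:4]`

As drawn, from left to right, either reaction is a syn addition of a sulfenic acid to an alkyne over five centres, giving the vinyl sulfoxide.

Both members share one partner, the sulfenic acid, in which S2 carries a methyl group and O4, and O4 carries H4. Both also share the reacting end of the alkyne: C3 and C9 are joined by a triple bond, C9 is the terminal carbon with its own hydrogen, and C3 carries a methylene group that leads to an ether oxygen. In each reaction two bonds form and one breaks: O4-H4 breaks and C3-H4 forms, while C9-S2 forms at the terminal carbon. C3-C9, triple in the alkyne, is drawn as a double bond in the product, and so is S2-O4, single in the sulfenic acid. The methyl group and O4 stay on S2. The one group that differs stands on the ether oxygen: an isopropyl group in the isopropoxy member, a tert-butyl group in the tert-butoxy member. It sits on no atom that gains or loses a bond and next to none; the methylene carbon and the ether oxygen lie between it and C3. Each product is a vinyl sulfoxide, with its ether chain on C3 and its sulfur on C9, these two drawn trans across the double bond.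

The geometries come from B3LYP-D3(BJ)/def2-SVP for both levels; the barriers are given in electronic energy, in the gas phase; which barrier is the lower is said only for gaps over 1.0 kcal/mol; a barrier means, for both members, the height above the separated molecules.

For the isopropoxy member the barrier at B3LYP-D3(BJ)/def2-SVP is 7.5 kcal/mol, for the tert-butoxy member it is 6.3 kcal/mol: the two lie 1.2 kcal/mol apart, and the tert-butoxy member has the lower barrier.

At B3LYP-D3(BJ)/def2-TZVP one finds a barrier of 9.9 kcal/mol for the isopropoxy member and of 9.1 kcal/mol for the tert-butoxy member; the gap, 0.8 kcal/mol, is too close to call.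

Going from B3LYP-D3(BJ)/def2-SVP to B3LYP-D3(BJ)/def2-TZVP, the barrier of the isopropoxy member moves by +2.4 kcal/mol, that of the tert-butoxy member by +2.8 kcal/mol; taken as the tert-butoxy member's barrier less the isopropoxy member's, the gap is -1.2 kcal/mol at B3LYP-D3(BJ)/def2-SVP and -0.8 kcal/mol at B3LYP-D3(BJ)/def2-TZVP, a move of 0.4 kcal/mol.

With 274 pairs of 197 reactions of this class counted, the same change of level moves a barrier by 1.8 kcal/mol in the median and a pair's gap by 0.4 kcal/mol, sizes without sign; eight of ten gaps move by 0.8 kcal/mol or less; among the 119 pairs with a called gap at B3LYP-D3(BJ)/def2-SVP the order is the same at B3LYP-D3(BJ)/def2-TZVP for 102, the other way round for none and too close to call for 17; this pair is one of those counted.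

When a further pair of the class is taken up, carry the gap over from B3LYP-D3(BJ)/def2-SVP to B3LYP-D3(BJ)/def2-TZVP unchanged and allow 0.8 kcal/mol, which covers eight cases of ten; the barriers themselves move at least twice as far: 1.8 kcal/mol in the median against 0.4 kcal/mol; what is counted is what the change of level does to a pair's gap, not the error of either level.

For this pair the gap's move is 0.4 kcal/mol: within the 0.8 kcal/mol that covers eight cases of ten; the order of the two is called at B3LYP-D3(BJ)/def2-SVP and too close to call at B3LYP-D3(BJ)/def2-TZVP.

How often such an estimate holds was counted on some computed cases of the class; for further cases it may hold less often.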